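Let's work through this one together, and here is the reaction as drawn for the isopropoxy member: `[CH:1]#[N+:5][CH2-:2].CC(C)OC[C:9]#[CH:6]>>CC(C)OC[C:9]1=[CH:6][CH2:2][N:5]=[CH:1]1`. Two bonds have to form, C1-C9 and C2-C6, and none has to break. C9-C6 is triple in the alkyne `[CH:6]#[C:9]COC(C)C` and double in the product, and C1-N5 also goes from triple to double. Trace the new connections around and you come back to where you started: C9, C6, C2, N5 and C1 make up the ring. How many atoms does the ring of the product `CC(C)OCC1=CCN=C1` have? Five.

What changes from member to member? The small partner `C#[N+][CH2-]` stays the same in all six, and it always meets a terminal alkyne. C6 is the terminal carbon, and C9 is the inner one. C9 always carries a methylene group, and the variation sits on that methylene, one atom away from C9 and outside the new ring.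

You can sort the members by the atom attached to that methylene. In two of them it is oxygen: the isopropoxy member and the methoxycarbonyloxy member, whose alkyne is `C#CCOC(=O)OC`. In the other four it is carbon. The (methoxycarbonyl)methyl member `C#CCCC(=O)OC` has a methylene bearing an ester group. The (trimethylsilyl)methyl member `C#CCC[Si](C)(C)C` has a methylene bearing silicon. The 1,3-dioxolan-2-yl member `C#CCC1OCCO1` has a ring carbon flanked by two oxygens, and the 4-methoxyphenyl member `C#CCc1ccc(OC)cc1` has a benzene ring carbon.

Two questions are open. How high is each barrier, and what changes along with it from member to member? We will take the reaction energy as the first candidate, and one convention comes ahead of any energy: energies are given in electronic energy at ωB97M-V/def2-TZVP//B3LYP-D3(BJ)/def2-SVP in the gas phase, unless something else is named, and a barrier is counted from the separated molecules.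

Begin with oxygen on the methylene and an alkyl group behind it, where you find a reaction energy of -96.5 kcal/mol in electronic energy between the separate, relaxed molecules of the two sides at ωB97M-V/def2-TZVP//B3LYP-D3(BJ)/def2-SVP in the gas phase for the isopropoxy member. Now put carbon in that place, with an ester group attached, and you meet a reaction energy of -94.8 kcal/mol in electronic energy between the separate, relaxed molecules of the two sides at ωB97M-V/def2-TZVP//B3LYP-D3(BJ)/def2-SVP in the gas phase for the (methoxycarbonyl)methyl member. Put silicon on that carbon in place of the ester group, and the calculation has a reaction energy of -94.1 kcal/mol in electronic energy between the separate, relaxed molecules of the two sides at ωB97M-V/def2-TZVP//B3LYP-D3(BJ)/def2-SVP in the gas phase for the (trimethylsilyl)methyl member. The ring carbon between two oxygens brings a reaction energy of -95.2 kcal/mol in electronic energy between the separate, relaxed molecules of the two sides at ωB97M-V/def2-TZVP//B3LYP-D3(BJ)/def2-SVP in the gas phase for the 1,3-dioxolan-2-yl member. With the benzene ring you have a reaction energy of -95.4 kcal/mol in electronic energy between the separate, relaxed molecules of the two sides at ωB97M-V/def2-TZVP//B3LYP-D3(BJ)/def2-SVP in the gas phase for the 4-methoxyphenyl member. Oxygen then returns on the methylene, now carrying a carbonyl carbon, and there stands a reaction energy of -97.6 kcal/mol in electronic energy between the separate, relaxed molecules of the two sides at ωB97M-V/def2-TZVP//B3LYP-D3(BJ)/def2-SVP in the gas phase for the methoxycarbonyloxy member.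

What becomes of the barrier across those six values? Across the series the barrier in electronic energy above the separated molecules at ωB97M-V/def2-TZVP//B3LYP-D3(BJ)/def2-SVP in the gas phase goes up as the reaction energy in electronic energy between the separate, relaxed molecules of the two sides at ωB97M-V/def2-TZVP//B3LYP-D3(BJ)/def2-SVP in the gas phase goes up. A line through the 6 members gives the barrier in electronic energy above the separated molecules at ωB97M-V/def2-TZVP//B3LYP-D3(BJ)/def2-SVP in the gas phase a slope of 1.2 kcal/mol per kcal/mol against the reaction energy in electronic energy between the separate, relaxed molecules of the two sides at ωB97M-V/def2-TZVP//B3LYP-D3(BJ)/def2-SVP in the gas phase, with r squared 0.91 and a scatter of 0.4 kcal/mol.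

How does such a line do on a member it has never seen? Here is the test: a line against the reaction energy in electronic energy between the separate, relaxed molecules of the two sides at ωB97M-V/def2-TZVP//B3LYP-D3(BJ)/def2-SVP in the gas phase that was fitted without the methoxycarbonyloxy member puts the barrier in electronic energy above the separated molecules at ωB97M-V/def2-TZVP//B3LYP-D3(BJ)/def2-SVP in the gas phase of that member at 5.9 kcal/mol, which came out 0.1 kcal/mol too high.

Now for the barriers themselves. The lowest barrier in electronic energy above the separated molecules at ωB97M-V/def2-TZVP//B3LYP-D3(BJ)/def2-SVP in the gas phase in the series is 5.8 kcal/mol, for the methoxycarbonyloxy member. Beside it stands a barrier of 8.4 kcal/mol in electronic energy above the separated molecules at ωB97M-V/def2-TZVP//B3LYP-D3(BJ)/def2-SVP in the gas phase for the 4-methoxyphenyl member. Set the isopropoxy member against its neighbour with the ester group, and the barrier in electronic energy above the separated molecules at ωB97M-V/def2-TZVP//B3LYP-D3(BJ)/def2-SVP in the gas phase for the (methoxycarbonyl)methyl member, 9.2 kcal/mol, is higher than that for the isopropoxy member, 6.9 kcal/mol. The pair with silicon and with the two-oxygen ring comes next: the barrier in electronic energy above the separated molecules at ωB97M-V/def2-TZVP//B3LYP-D3(BJ)/def2-SVP in the gas phase for the (trimethylsilyl)methyl member, 9.5 kcal/mol, and that for the 1,3-dioxolan-2-yl member, 9.6 kcal/mol, are about the same. Across all six you have a range of 3.8 kcal/mol between the lowest and the highest value of the barrier in electronic energy above the separated molecules at ωB97M-V/def2-TZVP//B3LYP-D3(BJ)/def2-SVP in the gas phase in the series.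

What about the saddle point itself? First a word on the measure: by bond order is meant the Wiberg bond order in the IAO basis, at B3LYP-D3(BJ)/def2-SVP. In the calculation, the transition state is early in all six members. How evenly do the two new bonds change? You find a synchronicity of 0.92 at the transition state of the isopropoxy member, a synchronicity of 0.95 at the transition state of the (methoxycarbonyl)methyl member and a synchronicity of 0.94 at the transition state of the (trimethylsilyl)methyl member. The remaining three show a synchronicity of 0.94 at the transition state of the 1,3-dioxolan-2-yl member, a synchronicity of 0.96 at the transition state of the 4-methoxyphenyl member and a synchronicity of 0.90 at the transition state of the methoxycarbonyloxy member. Take the benzene ring case bond by bond: C2-C6 and C1-C9 are about equally far along at the transition state of the 4-methoxyphenyl member. In the carbonyl-bearing oxygen case, C1-C9 has made 17% of its change in bond order at the transition state of the methoxycarbonyloxy member, and C2-C6 has made 21% of its change in bond order.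

Now back to the reaction energy: does it go along with the barrier, pair by pair?

Among the six members, in every pair that differs in both, the lower barrier in electronic energy above the separated molecules at ωB97M-V/def2-TZVP//B3LYP-D3(BJ)/def2-SVP in the gas phase goes with the lower reaction energy between the separate, relaxed molecules of the two sides; in one further pair the barrier differs though the reaction energy does not.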